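Here is the drawing in front of the forecaster: `FC(F)(F)/[CH:3]=[CH:5]/[CH:9]=[CH2:4].O=C1NC(=O)[CH:6]=[CH:8]1>>O=C1NC(=O)[C@H:6]2[C@H:3](C(F)(F)F)[CH:5]=[CH:9][CH2:4][C@@H:8]12`. The forecaster reasoned that the ring carbons C6 and C8 would be strongly electron-poor, and that the chain would have to feed electrons into them.

The step drawn here, read from left to right, is a Diels-Alder reaction.

Partner A is `[CH2:4]=[CH:9]/[CH:5]=[CH:3]/C(F)(F)F`, which bears C3, C4, C5 and C9, and partner B is `O=C1[CH:8]=[CH:6]C(=O)N1`, which bears C6 and C8.

I read the drawing before anything else. The chain runs C3, C5, C9, C4. C3 carries the trifluoromethyl group. C4 is a bare methylene end. C6 and C8 sit in a ring of five atoms, with the nitrogen and the two carbonyl carbons. C4-C8 forms. C3-C6 forms. A new ring closes. C9-C5 rises to a double bond. C4-C9 drops to a single bond. C5-C3 drops to a single bond. C8-C6 drops to a single bond. That much I can commit to from the structures alone.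

Now I follow the forecaster's road. The forecaster expected the trifluoromethyl group to make the chain a poorer donor. The forecaster argued that the same group would also get in the way of C3 as it nears C6. Both effects should raise the barrier. The forecaster expected a further cost in free energy for bringing two molecules together. The forecaster reasoned that the two new bonds would be unequal at the saddle point. C4-C8 should be the shorter one, since C4 carries no substituent and should be more exposed. It reasoned that C3-C6 would be longer because the group on C3 should hamper it. The forecaster judged that the forming bonds would stand between van der Waals contact and a full single bond. The forecaster concluded that the transition state would be central.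

I go to the saddle point, where the reacting atoms form a ring of six atoms and the arrangement is exo. I take the methylene end to begin with. The optimised structure has C4-C8 measuring 2.22 Å at the transition state.

The forecast of 2.15 Å for C4-C8 was 0.07 Å too short, which counts as a hit.

I move to the carbon with the trifluoromethyl group. The calculation finds C3-C6 measuring 2.35 Å.

The forecast of 2.35 Å for C3-C6 was exactly right, which counts as a hit.

For scale I want the finished bonds, with C4-C8 measuring 1.55 Å at the product end of the path and C3-C6 measuring 1.53 Å.

Lengths alone leave me short of a position on the path, so I turn to bond orders. By bond order is meant the Wiberg bond order in the IAO basis, at B3LYP-D3(BJ)/def2-SVP. The saddle point carries a C4-C8 bond order of 0.35 at the transition state and a C3-C6 bond order of 0.30. The chain itself shows a C9-C5 bond order of 1.36, a C4-C9 bond order of 1.51 and a C5-C3 bond order of 1.51. In the ring I find a C8-C6 bond order of 1.47. Along the path the bonds change in one stage. The two forming bonds show a synchronicity of 0.92 at the transition state. Now the progress of each. C4-C8 stands at 36% of its change in bond order at the transition state. C3-C6 stands at 30% of its change in bond order. On average the two forming bonds stand at 33% of their change in bond order.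

On the place of the saddle point along the path: the blind forecast that the transition state would be central does not hold: the saddle point is early.

I look at the orbitals of the separate partners next. Partner A has the HOMO of partner A at -7.2 eV at B3LYP-D3(BJ)/def2-SVP, and partner B has the LUMO of partner B at -2.9 eV at B3LYP-D3(BJ)/def2-SVP. The gap from the HOMO of partner A to the LUMO of partner B at B3LYP-D3(BJ)/def2-SVP, 4.3 eV, is smaller than the gap from the HOMO of partner B to the LUMO of partner A at B3LYP-D3(BJ)/def2-SVP, 5.8 eV.

Energies remain. Here the level is ωB97M-V/def2-TZVP//B3LYP-D3(BJ)/def2-SVP in the gas phase, energies are told in free energy (low modes after Grimme, 1 M) and a barrier is measured from the separated molecules, save where something else is named. Across the whole step I get a reaction energy that comes to -32.6 kcal/mol in free energy (low modes after Grimme, 1 M) between the separate, relaxed molecules of the two sides at ωB97M-V/def2-TZVP//B3LYP-D3(BJ)/def2-SVP in the gas phase.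

I want the cost of reaching the saddle geometry, partner by partner. The 19.7 kcal/mol of electronic energy to distort partner A, the 8.4 kcal/mol of electronic energy to distort partner B and the electronic interaction energy of -17.3 kcal/mol between them add up to the barrier of 10.8 kcal/mol in electronic energy above the separated molecules at B3LYP-D3(BJ)/def2-SVP in the gas phase.

One last quantity, the free energy of the climb. The calculation arrives at a barrier that comes to 31.8 kcal/mol in free energy (low modes after Grimme, 1 M) above the separated molecules at ωB97M-V/def2-TZVP//B3LYP-D3(BJ)/def2-SVP in the gas phase.

The blind forecast of 30.0 kcal/mol for the barrier in free energy (low modes after Grimme, 1 M) above the separated molecules at ωB97M-V/def2-TZVP//B3LYP-D3(BJ)/def2-SVP in the gas phase was 1.8 kcal/mol too low, which counts as a hit.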